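In `COC[S@@+:8]([CH2-:5])[C:9](C)(C)[CH3:2]>>COC[S:8][CH3:5].C[C:9](C)=[CH2:2]` the bonds to make and break are these: H2-C5 forms, H2-C2 breaks, C9-S8 breaks. The step drawn here, read from left to right, is an alpha',beta elimination of a free sulfonium ylide over five centres, the ylide carbon taking the beta hydrogen, giving an alkene and a sulfide. The reactant, `[CH2-:5][S@+:8](COC)[C:9](C)(C)[CH3:2]`, has a formally positive sulfur, S8, bonded to three carbons: the methylene carbon C5, which carries the formal negative charge; C9; and the methylene of a methoxymethyl group. C9 bears three methyl groups, and C2 is the one to watch, with H2 on it. On the product side, `COC[S:8][CH3:5]` is a neutral sulfide: S8 holds the methoxymethyl group and C5, and C5 is now a methyl group carrying the former H2. The other product, `[CH2:2]=[C:9](C)C`, is the alkene: C2-C9 rises to a double bond, with C2 a methylene end and C9 bearing the two remaining methyl groups. This molecule has no formal charge either. The geometries come from B3LYP-D3(BJ)/def2-SVP and stay the same at both levels; electronic energies in the gas phase are used throughout; a reaction energy is the difference between the separate, relaxed molecules of the two sides. This step's reaction energy is -35.1 kcal/mol at B3LYP-D3(BJ)/def2-SVP and -33.5 kcal/mol at ωB97M-V/def2-TZVP; the shift is +1.6 kcal/mol. Within the class, over 62 counted steps, the same change of level shifts the reaction energy by +2.9 kcal/mol in the median, by +0.6 kcal/mol to +4.4 kcal/mol in eight of ten; among those counted, this step lies inside that span. For a further step of this class, the estimate of the reaction energy at ωB97M-V/def2-TZVP is the value at B3LYP-D3(BJ)/def2-SVP plus 2.9 kcal/mol, give or take 2.3 kcal/mol (how far that span reaches from its median); it is the shift's spread that the margin measures: how near either level comes to the true value is another matter; a margin of more than half the median (2.3 kcal/mol on 2.9 kcal/mol) leaves the sign of the shift settled in eight cases of ten and its size open between +0.6 kcal/mol and +4.4 kcal/mol: what carries over is which way, not how far. On this step: -35.1 kcal/mol plus 2.9 kcal/mol gives -32.2 kcal/mol; at ωB97M-V/def2-TZVP the calculation gives -33.5 kcal/mol, a gap of 1.3 kcal/mol, inside the margin; without the median shift the two values lie 1.6 kcal/mol apart.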